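The bonds that have to be made and broken, named by their atom labels, are read from the reaction as drawn: `O=C(C(F)(F)F)[C:9]1=[CH:5][C:7](=O)[CH2:2]1>>O=C(C(F)(F)F)[C:9]([CH:5]=[C:7]=O)=[CH2:2]`. As drawn, from left to right, this step is an electrocyclic ring opening of a cyclobutenone to a vinylketene. Each side holds one molecule. The reactant `O=[C:7]1[CH:5]=[C:9](C(=O)C(F)(F)F)[CH2:2]1` is a four-membered ring of C9, C5, C7 and C2, with a double bond between C9 and C5. C7 is a ketone carbon and carries the ring's carbonyl oxygen, C2 is a methylene carbon with two hydrogens, and C5 carries one hydrogen. C9 bears a trifluoroacetyl group, and the acyl carbon attached to C9 in turn bears the trifluoromethyl group. The product `[CH2:2]=[C:9]([CH:5]=[C:7]=O)C(=O)C(F)(F)F` has no ring: it is an open chain of C2, C9, C5 and C7, with a methylene end at C2 and a ketene end at C7. C7-C2 breaks, and it is the one bond lost in the step. No bond joins a pair of atoms that is unbonded in the reactant. The other three ring bonds change their drawn order: C5-C9 drops to a single bond, C7-C5 rises to a double bond, and C9-C2 rises to a double bond. C7 carries two double bonds in the product, and C2 is a terminal carbon. The geometries, the harmonic frequencies and the energies all come from one level, B3LYP-D3(BJ)/def2-SVP in the gas phase; in this class one molecule becomes another; both reaction energies are differences between the reactant and the product, each at its lowest located minimum, product side less reactant side; each species counts as an ideal gas at 1 atm, 298.15 K. This step has an electronic reaction energy of -10.0 kcal/mol; in free energy it stands at -10.3 kcal/mol: a correction of -0.3 kcal/mol. This correction is made of -0.4 kcal/mol in zero-point energy and thermal enthalpy and +0.1 kcal/mol in the entropy term. For the 14,077 computed steps of whatever class in which one molecule becomes another, the largest with 26 non-hydrogen atoms, the median correction is 0.0 kcal/mol, four in five from -1.7 kcal/mol to +2.8 kcal/mol; where no class is known, nothing is added to the electronic reaction energy; keep a margin of 2.8 kcal/mol. Narrowed to this class (919 counted steps) the median correction is -1.8 kcal/mol and four in five fall between -2.7 kcal/mol and -0.9 kcal/mol; the step told here stands over that range. With the class known, take 1.8 kcal/mol off a further step's electronic reaction energy to get the one in free energy, with a margin of 0.9 kcal/mol, that range's farthest reach from its median; both margins are on the correction between the two kinds of energy, neither on the level's own error. This step by the coarser rule: -10.0 kcal/mol unchanged, against -10.3 kcal/mol from the calculation, a gap of 0.3 kcal/mol, inside that rule's margin of 2.8 kcal/mol. With the class's median instead, -10.0 kcal/mol less 1.8 kcal/mol makes -11.8 kcal/mol, 1.5 kcal/mol away from the computed -10.3 kcal/mol, outside the class's margin of 0.9 kcal/mol; here the coarser rule comes nearer.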